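What does the step `C[C:5](C)=[N:6]O[C:1](O)=[O:8]>>C[C:5]1(C)[O:8][C:1]2(O)O[N:6]21` do to its bonds, and how high is its barrier? In this step, as in every member of its class, a carbon-nitrogen bond forms, a carbon-oxygen bond forms, a carbon-nitrogen double bond becomes a single bond and a carbon-oxygen double bond becomes a single bond; the members are steps that start from one molecule, all from two public data sets and recomputed here. The class takes in which changing bonds share an atom and leaves out all else in a structure; in size the members go up to 8 non-hydrogen atoms. C5 bears two methyl groups and a double bond to N6. This end of the reactant `C[C:5](C)=[N:6]O[C:1](=[O:8])O` is the oxime of acetone. N6 also carries the oxime oxygen, an unlabelled atom that links it to C1. C1 bears that oxygen, a hydroxyl group and a double bond to the carbonyl oxygen O8. The molecule is a monoester of carbonic acid with the oxime. Its reacting atoms lie along one open chain: C1 and N6 stand one atom apart, across the oxime oxygen, and C5 and O8 stand four bonds apart at the two ends. C1-N6 forms across the oxime oxygen. C5-O8 forms between the ends of the chain. C1-O8 drops to a single bond, and C5-N6 drops to a single bond. The product `C[C:5]1(C)[O:8][C:1]2(O)O[N:6]12` has two new rings that share C1-N6: a three-membered ring of C1, N6 and the oxime oxygen, and a four-membered ring of C1, O8, C5 and N6. C1 now bears four single bonds, to N6, O8, the oxime oxygen and the hydroxyl group. C5 now bears its two methyl groups, O8 and N6. Barriers from the minimum at the reactant end of the path, in electronic energy, in the gas phase, on geometries optimised at B3LYP-D3(BJ)/def2-SVP. 60.9 kcal/mol at M06-2X/def2-TZVP, 57.7 kcal/mol at ωB97M-V/def2-TZVP: this step's barrier moves by -3.2 kcal/mol between the two. That move has a median of -1.5 kcal/mol in its class (36 steps computed alike) and runs from -2.5 kcal/mol to -0.4 kcal/mol in eight of ten: this step lies under the lower end of that span. In eight of ten or more of these steps the class's median, added to the barrier at M06-2X/def2-TZVP, gave the barrier at ωB97M-V/def2-TZVP to within 1.1 kcal/mol: on a next step of the class computed alike allow for that much. Taken as it is, this step's barrier at M06-2X/def2-TZVP misses the one at ωB97M-V/def2-TZVP by 3.2 kcal/mol; with the median added the sum reads 59.4 kcal/mol and misses by 1.7 kcal/mol: outside the allowance. The 36 steps counted include this step.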